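`BrC=[C:5]=[O:7].CC(C)[C:3](C)=[C:2]=O`

Two ketenes stand on the left. In one, the end carbon carries a bromine and a hydrogen, and the central carbon C5 is double-bonded to O7. In the other, the end carbon C3 carries a methyl and an isopropyl group, and the central carbon C2 carries its own oxygen. The two molecules are `[O:7]=[C:5]=CBr` and `C[C:3](=[C:2]=O)C(C)C`, and the molecule on the right is `CC(C)[C@:3]1(C)[C:2](=O)[O:7]/[C:5]1=C\Br`. That molecule holds a four-membered ring. Its ring runs through C3, C5, O7 and C2. C3 now has four carbon neighbours and keeps its methyl and isopropyl groups. C5 keeps the bromine-bearing carbon by a double bond outside the ring, and C2 keeps its oxygen as a carbonyl. Two bonds form, C3-C5 and C2-O7, and C3-C2 and C5-O7 each drop to a single bond. With the labels on, the step is `BrC=[C:5]=[O:7].CC(C)[C:3](C)=[C:2]=O>>CC(C)[C@@:3]1(C)/[C:5](=C/Br)[O:7][C:2]1=O`.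

The step drawn here, read from left to right, is a [2+2] cycloaddition of two ketenes to a 4-alkylidene beta-lactone (the diketene type).

From the structures one would expect the two new bonds to differ in timing. The forecaster reasoned that the two alkyl groups would make C3 the electron-rich, nucleophilic end. It thought that the bromine would drain electron density from the cumulene and make C5 the better electrophile. On that picture C3 should push into C5 first. That attack should build an enolate-like fragment on the bromine side and give C2 acylium character. The forecaster pictured O7 swinging round in a second phase and closing onto C2 once the saddle was passed. The forecaster concluded that C2-O7 would form late, and that the path would run in two stages through its one transition state. It judged that the transition state would be central overall. The forecaster expected the isopropyl and methyl groups on C3 to work against the approach to C5. It also expected some conjugation to be lost in the bromine-bearing ketene as C5 bent away from linear. These two costs should weigh on the barrier.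

Now the path, walked from the reactant end. Barriers are counted from the complex of the two partners; unless something else is named they are given in electronic energy, in the gas phase, at B3LYP-D3(BJ)/def2-SVP. Two contacts are there to follow, C3-C5 and C2-O7, and by bond order is meant the Wiberg bond order in the IAO basis.

Where do these two contacts stand on the climb? 24% into the stretch of the path in which the bonds change, the electronic energy at B3LYP-D3(BJ)/def2-SVP in the gas phase stands at 12.2 kcal/mol above the complex of the two partners; C3-C5 is 2.13 Å long (bond order 0.27), C2-O7 is 2.76 Å long (0.04).

Where does the transition state lie? The transition state comes at 51% of the stretch of the path in which the bonds change. What do the two contacts look like there? 51% into the stretch of the path in which the bonds change, the electronic energy at B3LYP-D3(BJ)/def2-SVP in the gas phase stands at 16.7 kcal/mol above the complex of the two partners; C3-C5 is 1.66 Å long (bond order 0.71), C2-O7 is 2.42 Å long (0.13). At that same point, C3-C5 is further along than C2-O7 at the transition state.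

How high is the climb to this saddle? The calculation gives a barrier of 16.7 kcal/mol in electronic energy above the complex of the two partners at B3LYP-D3(BJ)/def2-SVP in the gas phase. Beside it stands a barrier of 15.0 kcal/mol in electronic energy above the complex of the two partners at ωB97M-V/def2-TZVP//B3LYP-D3(BJ)/def2-SVP in the gas phase. For the height of the climb, the blind forecast of 22.0 kcal/mol for the barrier in electronic energy above the complex of the two partners at B3LYP-D3(BJ)/def2-SVP in the gas phase was 5.3 kcal/mol too high.

The blind forecast that the transition state would be central holds: judged by how far the bond changes have come, the transition state is central.

Do the two bonds change together or one after the other? The place to look is the point at which each one has gone through its midway mark. C3-C5 is half changed at 37% of the stretch of the path in which the bonds change, and C2-O7 is half changed at 75% of that stretch. As to the sequence, the blind forecast that C3-C5 would change before C2-O7 along the path holds: along the path C2-O7 lags behind C3-C5. On the shape of the whole path, the forecast that the path would run in two stages does not hold: the path runs in one stage.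

How do C3-C5 and C2-O7 look at the far end of the stretch in which the bonds change? 99% into the stretch of the path in which the bonds change, the electronic energy at B3LYP-D3(BJ)/def2-SVP in the gas phase stands at 12.4 kcal/mol below the complex of the two partners; C3-C5 is 1.52 Å long (bond order 0.94), C2-O7 is 1.44 Å long (0.90).

The point at 99% of that stretch is not the path's end: its energy stands 17.3 kcal/mol above the minimum at the product end of the path. The computed step has a -29.7 kcal/mol reaction energy in electronic energy between the minima at the two ends of the path at B3LYP-D3(BJ)/def2-SVP in the gas phase.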